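Which bonds change in this step, and how high is its barrier? Start from the drawing: `CC[N:1](/[CH:4]=[N:8]/CC(C)C)[C:5](C)=O>>CC/[N:1]=[CH:4]/[N:8](CC(C)C)[C:5](C)=O`. On the left, N1 carries three groups: an ethyl group, an acetyl group joined through its carbonyl carbon C5, and C4. C4 bears one hydrogen and a double bond to N8, and N8 carries an isobutyl group through its methylene end. Neither nitrogen bears a hydrogen, and neither side of the drawing has a formal charge. As drawn, from left to right, this step is a 1,3-shift of an acyl group between the two nitrogens of an amidine. Both nitrogens are bonded to C4, so C5 changes partner between two atoms that share one neighbour. C5-N1 breaks, and N1-C4 rises to a double bond. C4-N8 drops to a single bond, and C5-N8 forms. The product is an isomer of the reactant: N8 bears the acetyl group, the isobutyl group and C4, and N1 bears the ethyl group and its double bond to C4. On geometries from B3LYP-D3(BJ)/def2-SVP throughout: electronic energies in the gas phase, with barriers from the reactant at its lowest located minimum. 38.9 kcal/mol at B3LYP-D3(BJ)/def2-SVP, 40.7 kcal/mol at B3LYP-D3(BJ)/def2-TZVP: this step's barrier moves by +1.8 kcal/mol between the two. Its class, 86 steps computed alike, has a median of +0.1 kcal/mol for that change, with eight of ten from -0.5 kcal/mol to +1.0 kcal/mol: this step lies over the upper end of that span. In the median the class hardly moves, by +0.1 kcal/mol: what matters is the allowance; take the barrier at B3LYP-D3(BJ)/def2-SVP of a next step computed alike and add the median of its class; the barrier at B3LYP-D3(BJ)/def2-TZVP should lie within 0.9 kcal/mol of that: eight of ten or more of the counted steps lay inside. If nothing is added, this step's barrier at B3LYP-D3(BJ)/def2-SVP is 1.8 kcal/mol off the one at B3LYP-D3(BJ)/def2-TZVP; the median puts the sum at 39.0 kcal/mol, a distance of 1.7 kcal/mol: outside the allowance. This step does not belong to the 86 steps counted.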